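The bonds to make in `N#CC[N:7]=[N+:9]=[N-:5].C1CC([CH:8]=[CH2:1])C1>>N#CC[N:7]1[N:9]=[N:5][CH2:1][C@H:8]1C1CCC1` are N7-C8 and N5-C1. As drawn, from left to right, this step is a 1,3-dipolar cycloaddition of an azide to an alkene.

Start with the azide, `N#CC[N:7]=[N+:9]=[N-:5]`. Its three nitrogens form a chain, N7 to N9 to N5, with the formal plus charge on N9 and the formal minus charge on N5. N7 is the substituted end of that chain: it carries a methylene carbon, and that methylene carbon carries the cyano group. N5 is the bare end, with no substituent on it.

The alkene partner is `[CH2:1]=[CH:8]C1CCC1`, and its two double-bonded carbons are C8 and C1. C1 is a methylene end with two hydrogens. C8 carries one hydrogen and the cyclobutane ring, a ring of four carbons, bonded through one of them. So one substituent stands directly on C8, and on the azide the cyano group stands one carbon away from N7.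

The pairing as drawn puts the substituted nitrogen N7 on the substituted carbon C8, and the bare nitrogen N5 on the methylene end C1. The new bonds N7-C8 and N5-C1 close a five-membered ring of N7, N9, N5, C1 and C8, which gives `N#CC[N:7]1[N:9]=[N:5][CH2:1][C@H:8]1C1CCC1`. In that product N7-N9 drops to a single bond, and C8-C1 drops to a single bond. N9-N5 is drawn as a double bond on both sides of the arrow, and the formal charges are gone from the drawing.

Now look at the substituents in the product. N7 has three single bonds, to N9, to C8 and to the methylene carbon that holds the cyano group. C8 has four different neighbours, namely hydrogen, N7, C1 and the cyclobutane ring, and it is drawn as a stereocentre. C1 keeps its two hydrogens. The cyano group and the cyclobutane ring stay off the list of bonds that change.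

At the saddle point the reacting atoms form a ring of five atoms. How far have N7-C8 and N5-C1 come at that point, and where does this step stand among others of its class?

A bond's progress is the share made of its change in Wiberg bond order from end to end of the path; the energies, electronic, in the gas phase, at B3LYP-D3(BJ)/def2-SVP, count from the complex of the two partners. 16.2 kcal/mol up to the saddle point, -25.7 kcal/mol from end to end of the path. The saddle point in numbers: N7-C8 2.23 Å (bond order 0.28) and N5-C1 2.10 Å (bond order 0.38). There the two forming bonds have come 34% of their way on the mean; in its class, 434 steps computed alike, the median is 35% and eight of ten lie between 26% and 39%: this step lies inside that span. Halved at the median of their reaction energies, -21.0 kcal/mol, these steps show a median of 34% at the saddle points of the more downhill half and of 37% in the other half: in this class the bonds have come less far at the saddle points of the more downhill steps; this step is of the more downhill half. Three classes computed alike, in the order of their median reaction energies, each with that median and with the median of how far the bonds have come at its saddle points: a Diels-Alder reaction with an alkyne as the dienophile, 78 steps: -54.9 kcal/mol, 29%; this step's class, 434 steps: -21.0 kcal/mol, 35%; a 1,3-dipolar cycloaddition of nitrous oxide to an alkene, 71 steps: +0.9 kcal/mol, 42%. Within 9 points of the median of this step's class: there lie eight of ten or more of its steps, and so much a next step of the class has to allow for; less far the more downhill that next step is. At the more reliable ωB97M-V/def2-TZVP the median reaction energy for the 1,3-dipolar cycloaddition of nitrous oxide to an alkene would be about -5 kcal/mol in place of +0.9 kcal/mol, so over half of the steps counted for it are downhill, not uphill.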